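Across `CCO[C:7](=[CH2:9])[CH2:1][N:2]=[N+:5]=[N-:8]>>CCO[C:7]([CH2:9][N:8]=[N+:5]=[N-:2])=[CH2:1]`, one bond has to be made and one broken: N8-C9 forms, N2-C1 breaks. On the left C1 carries the azide group through N2; on the right C9 carries it through N8, the nitrogen that stands as the free terminus of the chain in the reactant. N5 is the central nitrogen of the chain on both sides, and C7, which bears the ethoxy group, lies between C1 and C9 on both sides. As drawn, C1-C7 rises to a double bond and C7-C9 drops to a single bond, so the carbon-carbon double bond passes from one side of C7 to the other. As drawn, from left to right, this step is a [3,3]-sigmatropic shift of an allylic azide (Winstein rearrangement). The molecules on the two sides of this step are the same, though atoms have changed places: the step is degenerate.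

The saddle point and the minima on both sides were optimised at B3LYP-D3(BJ)/def2-SVP in the gas phase, and every other level below is a single point on those structures. How high is the barrier at the level of the geometry? What does each single point give for this saddle point? What energy lies between the two sides of the step at each level? And how large is the shift of each single point against the level of the geometry?

Here, unless something else is named, barriers are counted from the reactant at its lowest located minimum and given in electronic energy, in the gas phase, at B3LYP-D3(BJ)/def2-SVP. The calculation gives a 29.2 kcal/mol barrier at B3LYP-D3(BJ)/def2-SVP in the gas phase, in electronic energy, above the reactant at its lowest located minimum. A single point on the same structures yields a 31.7 kcal/mol barrier at B3LYP/def2-SVP//B3LYP-D3(BJ)/def2-SVP in the gas phase, in electronic energy, above the reactant at its lowest located minimum. The next single point returns a 27.3 kcal/mol barrier at B3LYP-D3(BJ)/def2-TZVP//B3LYP-D3(BJ)/def2-SVP in the gas phase, in electronic energy, above the reactant at its lowest located minimum. Three further single points remain. One of them gives a 34.8 kcal/mol barrier at ωB97X-D/def2-SVP//B3LYP-D3(BJ)/def2-SVP in the gas phase, in electronic energy, above the reactant at its lowest located minimum. Another gives a 32.4 kcal/mol barrier at ωB97X-D/6-311+G(d,p)//B3LYP-D3(BJ)/def2-SVP in the gas phase, in electronic energy, above the reactant at its lowest located minimum. The third gives a 31.6 kcal/mol barrier at ωB97M-V/def2-TZVP//B3LYP-D3(BJ)/def2-SVP in the gas phase, in electronic energy, above the reactant at its lowest located minimum.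

Now the energy between the two sides, with the levels in the same order. The list starts with a reaction energy of 0.0 kcal/mol at B3LYP-D3(BJ)/def2-SVP in the gas phase, in electronic energy, between the reactant and the product, each at its lowest located minimum and a reaction energy of 0.0 kcal/mol at B3LYP/def2-SVP//B3LYP-D3(BJ)/def2-SVP in the gas phase, in electronic energy, between the reactant and the product, each at its lowest located minimum. Next stand a reaction energy of 0.0 kcal/mol at B3LYP-D3(BJ)/def2-TZVP//B3LYP-D3(BJ)/def2-SVP in the gas phase, in electronic energy, between the reactant and the product, each at its lowest located minimum and a reaction energy of 0.0 kcal/mol at ωB97X-D/def2-SVP//B3LYP-D3(BJ)/def2-SVP in the gas phase, in electronic energy, between the reactant and the product, each at its lowest located minimum. The remaining two are a reaction energy of 0.0 kcal/mol at ωB97X-D/6-311+G(d,p)//B3LYP-D3(BJ)/def2-SVP in the gas phase, in electronic energy, between the reactant and the product, each at its lowest located minimum and a reaction energy of 0.0 kcal/mol at ωB97M-V/def2-TZVP//B3LYP-D3(BJ)/def2-SVP in the gas phase, in electronic energy, between the reactant and the product, each at its lowest located minimum.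

What remains is the distance of each single point from the level of the geometry, taken in the order of the barriers above. With the first single point, from B3LYP-D3(BJ)/def2-SVP to B3LYP/def2-SVP//B3LYP-D3(BJ)/def2-SVP the barrier, counted from the reactant at its lowest located minimum, rises by 2.5 kcal/mol; both barriers are in electronic energy in the gas phase. For the second, from B3LYP-D3(BJ)/def2-SVP to B3LYP-D3(BJ)/def2-TZVP//B3LYP-D3(BJ)/def2-SVP the barrier, counted from the reactant at its lowest located minimum, falls by 1.9 kcal/mol; both barriers are in electronic energy in the gas phase. For the third, from B3LYP-D3(BJ)/def2-SVP to ωB97X-D/def2-SVP//B3LYP-D3(BJ)/def2-SVP the barrier, counted from the reactant at its lowest located minimum, rises by 5.6 kcal/mol; both barriers are in electronic energy in the gas phase. For the fourth, from B3LYP-D3(BJ)/def2-SVP to ωB97X-D/6-311+G(d,p)//B3LYP-D3(BJ)/def2-SVP the barrier, counted from the reactant at its lowest located minimum, rises by 3.2 kcal/mol; both barriers are in electronic energy in the gas phase. For the fifth, from B3LYP-D3(BJ)/def2-SVP to ωB97M-V/def2-TZVP//B3LYP-D3(BJ)/def2-SVP the barrier, counted from the reactant at its lowest located minimum, rises by 2.4 kcal/mol; both barriers are in electronic energy in the gas phase.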